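`Fc1c(F)c(F)c([N:9]=[N+:3]=[N-:6])c(F)c1F.C=CC(=O)[CH:7]=[CH2:4]`

Begin with the ring of five atoms in which the bonds change, N9, N3, N6, C4 and C7, and you will find all of them in the reaction as drawn: `Fc1c(F)c(F)c([N:9]=[N+:3]=[N-:6])c(F)c1F.C=CC(=O)[CH:7]=[CH2:4]>>C=CC(=O)[C@H:7]1[N:9](c2c(F)c(F)c(F)c(F)c2F)[N:3]=[N:6][CH2:4]1`. Take the left side apart. In `[N-:6]=[N+:3]=[N:9]c1c(F)c(F)c(F)c(F)c1F` you have a chain of three nitrogens, N9, N3 and N6, and N9 carries the pentafluorophenyl ring. N3 bears the formal positive charge and N6 the formal negative charge. In `C=CC(=O)[CH:7]=[CH2:4]` you have a ketone with a vinyl group on each side of the carbonyl carbon. C7 and C4 are the two carbons of one vinyl group, with C7 bonded to the carbonyl carbon and C4 as the methylene end. The other vinyl group stands outside the ring and carries no label.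

The step drawn here, read from left to right, is a 1,3-dipolar cycloaddition of an azide to an alkene.

Now read the right side. N9-C7 is a new bond and N6-C4 is a new bond, so two bonds form and the five atoms close into a ring. C7-C4 drops to a single bond. N9-N3 drops to a single bond too. In the product a double bond joins N3 and N6, C7 keeps its carbonyl group, and C4 is a methylene carbon of the ring.

Two things stay open for you to follow along the path: how high it climbs, and where its summit lies. For the energies, unless something else is named, barriers are counted from the complex of the two partners and given in electronic energy, in the gas phase, at B3LYP-D3(BJ)/def2-SVP. For the bonds, charges are IAO charges and bond orders are Wiberg bond orders in the IAO basis. The path has a single stage.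

Where does the transition state lie? 44% of the stretch of the path in which the bonds change lies before the transition state. Look there at N9 and C7, and at N6 and C4. Once 44% of the stretch of the path in which the bonds change lies behind, the electronic energy at B3LYP-D3(BJ)/def2-SVP in the gas phase has come to 17.2 kcal/mol above the complex of the two partners; N9-C7 measures 2.22 Å (bond order 0.28), N6-C4 measures 1.98 Å (0.46).

How high is the barrier? The calculation gives a barrier of 17.2 kcal/mol in electronic energy above the complex of the two partners at B3LYP-D3(BJ)/def2-SVP in the gas phase. Beside it stands a barrier of 21.5 kcal/mol in electronic energy above the complex of the two partners at ωB97M-V/def2-TZVP//B3LYP-D3(BJ)/def2-SVP in the gas phase.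

How far have the two forming bonds come at this point? The two forming bonds have made 38% of their change in bond order at the transition state, on average: by that measure (under 40% early, over 60% late) it is early; where it lies on the way, in per cent of the stretch, is another measure.

Walk on past the transition state and stay with N9-C7 and N6-C4. Once 76% of the stretch of the path in which the bonds change lies behind, the electronic energy at B3LYP-D3(BJ)/def2-SVP in the gas phase has come to 6.4 kcal/mol above the complex of the two partners; N9-C7 measures 1.93 Å (bond order 0.61), N6-C4 measures 1.58 Å (0.88).

The path goes on beyond the point at 76% of that stretch: the energy there is still 21.8 kcal/mol above the minimum at the product end of the path. The step as drawn comes out with a reaction energy of -15.4 kcal/mol in electronic energy between the minima at the two ends of the path at B3LYP-D3(BJ)/def2-SVP in the gas phase.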